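How far along its path does the saddle point of this step lie, how does that position go with the reaction energy, and does this step go with its class?

Begin at the reactant end of the path, before any bond has started to change. Two separate molecules stand there, a sulfine and an alkene, and the step as drawn is `CC(C)/[CH:8]=[S+:9]/[O-:3].NC(=O)[CH:4]=[CH2:2]>>CC(C)[C@H:8]1[S:9][O:3][C@@H:4](C(N)=O)[CH2:2]1`. As drawn, from left to right, this step is a 1,3-dipolar cycloaddition of a sulfine (a thiocarbonyl oxide) to an alkene.

The sulfine is `CC(C)/[CH:8]=[S+:9]/[O-:3]`. C8 carries one hydrogen and an isopropyl group, and it is doubly bonded to S9. Next to C8 stands the branching carbon of the isopropyl group, which holds two methyl groups. S9 carries the formal positive charge and is singly bonded to O3, which carries the formal negative charge. The reacting unit of this molecule is the chain C8, S9, O3, with a carbon at one end and an oxygen at the other.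

The alkene is `NC(=O)[CH:4]=[CH2:2]`. Its double bond runs between C2 and C4. C2 is a methylene end, with two hydrogens and no other group. C4 carries one hydrogen and bears the amide group, joined through its carbonyl carbon, and the nitrogen of that group carries two hydrogens. The carbonyl group thus stands right next to the reacting double bond.

Two new bonds form, and each joins an end of one molecule to an end of the other. C8-C2 forms between the carbon of the sulfine and the methylene end of the alkene. O3-C4 forms between the oxygen of the sulfine and the carbon that bears the amide group. C8-S9 drops to a single bond, and C2-C4 drops to a single bond. No drawn bond breaks. S9-O3 is drawn as a single bond on both sides of the arrow.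

The product is `CC(C)[C@H:8]1[S:9][O:3][C@@H:4](C(N)=O)[CH2:2]1`, and it carries no formal charges. Its ring runs through C8, S9, O3, C4, C2 and back to C8. The isopropyl group stays on C8, the amide group stays on C4, and C2 is the methylene link between these two carbons. S9 and O3 bear no group at all. C8 and C4 are drawn as stereocentres.

At the saddle point the reacting atoms form a ring of five atoms, and the shape is endo, with the amide carbonyl group s-cis to the C2-C4 double bond.

How far a bond has come means the share that it has made of its change in Wiberg bond order between the path's two ends; energies are electronic, at B3LYP-D3(BJ)/def2-SVP, in the gas phase, counted from the complex of the two partners. The barrier comes to 13.4 kcal/mol, the reaction energy to -37.2 kcal/mol. The saddle point in numbers: C8-C2 2.07 Å (bond order 0.47) and O3-C4 2.33 Å (bond order 0.24). 36%: so far, on the mean, the two forming bonds have come at the saddle point; over 299 steps of the class, computed alike, the median is 37%, and the middle eight tenths run from 33% to 39%: this step lies inside that span. Cut in two at their median reaction energy, -30.6 kcal/mol, these steps part so: the more downhill half has its saddle points at a median of 36%, the other half at 38%: in this class the bonds have come less far at the saddle points of the more downhill steps; this step is of the more downhill half. Beside two other classes computed alike, from the most downhill on, each with its median reaction energy and the median of how far the bonds have come at its saddle points: 166 steps of the kind a 1,3-dipolar cycloaddition of a nitrile ylide to an alkene: -61.9 kcal/mol, 23%; this step's own class, 299 steps: -30.6 kcal/mol, 37%; 409 steps of the kind a retro-hetero-Diels-Alder loss of carbon dioxide from a 3,6-dihydro-2-pyranone to a diene: -0.4 kcal/mol, 53%. Eight of ten or more of the steps of this step's class keep within 4 points of its median; allow for as much on a next step of the class; less far the more downhill that next step is. A basis as small as def2-SVP describes oxidised sulfur poorly. On the same geometries the more reliable ωB97M-V/def2-TZVP gives this step a barrier of 21.0 kcal/mol and a reaction energy of -31.0 kcal/mol. At ωB97M-V/def2-TZVP the median reaction energy for this step's class would be about -27 kcal/mol in place of -30.6 kcal/mol. At ωB97M-V/def2-TZVP the median reaction energy for the 1,3-dipolar cycloaddition of a nitrile ylide to an alkene would be about -70 kcal/mol in place of -61.9 kcal/mol.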